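What happens, bond by bond, when these two molecules join to make the ring?

Start with the bonds to be made and broken, which you can read off the reaction as drawn: `CC(=O)[N-:5][N+:4](C)=[CH2:9].CO/[CH:2]=[CH:8]/C>>CO[C@H:2]1[N:5](C(C)=O)[N:4](C)[CH2:9][C@@H:8]1C`. Two bonds form, C9-C8 and N5-C2. C9-N4 drops to a single bond, and C8-C2 drops to a single bond.

Now take the atoms one at a time. C9 is the methylene carbon, joined by the double bond to N4. N4 carries a methyl group and the formal positive charge. Its neighbour N5 carries the acetyl group and the formal negative charge. In the other molecule, C2 carries the methoxy group and C8 carries a methyl group. As drawn, from left to right, this step is a 1,3-dipolar cycloaddition of an azomethine imine to an alkene.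

The new bonds tie C9 to C8 and N5 to C2, so a ring closes through C2, N5, N4, C9 and C8. The product holds a five-membered ring. There, N4 is bonded to N5, C9 and its methyl group, N5 to C2, N4 and the acetyl group, and neither nitrogen carries a formal charge. C2 keeps its methoxy group and C8 its methyl group.

Now we follow the path from the reactant end to the product end. The setting, unless another is named: electronic energy, B3LYP-D3(BJ)/def2-SVP, the gas phase, with a barrier measured from the complex of the two partners. By bond order is meant the Wiberg bond order in the IAO basis.

Keep your eye on C9 and C8, and on N5 and C2: once 1% of the stretch of the path in which the bonds change lies behind, the electronic energy at B3LYP-D3(BJ)/def2-SVP in the gas phase has come to 3.0 kcal/mol above the complex of the two partners; C9-C8 measures 2.69 Å (bond order 0.08), N5-C2 measures 2.70 Å (0.05).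

Where does the transition state lie? 34% of the stretch of the path in which the bonds change lies before the transition state.

How high does the path go? The calculation gives a barrier of 8.0 kcal/mol at B3LYP-D3(BJ)/def2-SVP in the gas phase, in electronic energy, above the complex of the two partners, alongside a barrier of 12.0 kcal/mol at ωB97M-V/def2-TZVP//B3LYP-D3(BJ)/def2-SVP in the gas phase, in electronic energy, above the complex of the two partners. The transition state has the exo shape. Endo and exo go by the alkene's methyl group here, and not by its ether group. The path has a single stage.

Do C9-C8 and N5-C2 change together or one after the other? Along the path C9-C8 changes before N5-C2. Put in figures, C9-C8 reaches half of its change at 39% of the stretch of the path in which the bonds change, and N5-C2 reaches half of its change at 62% of that stretch.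

Which of the two new bonds has come further at the transition state? At the transition state, C9-C8 is further along than N5-C2.

Is that transition state early or late? Early or late is judged here by the bond orders: on average the two forming bonds have come 30% of their way at the transition state (early under 40%, late over 60%), which makes it early; the place on the way, in per cent of the stretch, is a second measure.

Now look at C9-C8 and N5-C2 again: once 74% of the stretch of the path in which the bonds change lies behind, the electronic energy at B3LYP-D3(BJ)/def2-SVP in the gas phase has come to 10.8 kcal/mol below the complex of the two partners; C9-C8 measures 1.59 Å (bond order 0.92), N5-C2 measures 1.97 Å (0.62). Mind that the point at 74% of that stretch is not the path's end: its energy stands 31.3 kcal/mol above the minimum at the product end of the path. The step as a whole has a reaction energy of -42.1 kcal/mol at B3LYP-D3(BJ)/def2-SVP in the gas phase, in electronic energy, between the minima at the two ends of the path.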